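Which of the numbers quoted for this step is the barrier, when they all belong to one saddle point?

Let us start with the bonds in `C1CC1[NH2+:9][BH3-:7].C/[N:5]=[CH:6]/c1ccco1>>C1CC1[NH:9][BH2:7].C[NH:5][CH2:6]c1ccco1`. H9-N5 and H7-C6 form, while H9-N9 and B7-H7 break, and C6-N5 drops to a single bond. So H9 passes from N9 to N5, and H7 passes from B7 to C6. In `[BH3-:7][NH2+:9]C1CC1`, N9 carries a formal plus charge and B7 a formal minus charge; in `[BH2:7][NH:9]C1CC1` both atoms are neutral as drawn. N9 bears a cyclopropyl group, C6 a furan ring, and N5 a methyl group. As drawn, from left to right, this step is a transfer of two hydrogens from an amine borane to an imine.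

Three questions are open. How high does the saddle point of this step stand? How does that height move when the kind of energy changes? And from which starting point is it counted?

Here the level is ωB97M-V/def2-TZVP//B3LYP-D3(BJ)/def2-SVP in the gas phase, energies are told in electronic energy and a barrier is measured from the separated molecules, save where something else is named. On those terms the step has a 16.6 kcal/mol barrier above the separated molecules, in electronic energy at ωB97M-V/def2-TZVP//B3LYP-D3(BJ)/def2-SVP in the gas phase.

Now go through the kinds of energy one by one. With zero-point energy included, the calculation arrives at a 13.9 kcal/mol barrier above the separated molecules, in electronic energy with zero-point energy at ωB97M-V/def2-TZVP//B3LYP-D3(BJ)/def2-SVP in the gas phase. The next kind is enthalpy, which comes with a 13.6 kcal/mol barrier above the separated molecules, in enthalpy at ωB97M-V/def2-TZVP//B3LYP-D3(BJ)/def2-SVP in the gas phase. Free energy brings a 25.9 kcal/mol barrier above the separated molecules, in free energy (harmonic, 1 atm) at ωB97M-V/def2-TZVP//B3LYP-D3(BJ)/def2-SVP in the gas phase.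

The treatment of low modes after Grimme gives each vibration an entropy between that of a harmonic oscillator and that of a free rotor, the softer the vibration the closer to the rotor, while zero-point energy and enthalpy stay harmonic. Handled that way, the step comes to a 27.0 kcal/mol barrier above the separated molecules, in free energy (low modes after Grimme, 1 atm) at ωB97M-V/def2-TZVP//B3LYP-D3(BJ)/def2-SVP in the gas phase.

The standard state is the last setting to vary. The harmonic treatment then stands at a 24.0 kcal/mol barrier above the separated molecules, in free energy (harmonic, 1 M) at ωB97M-V/def2-TZVP//B3LYP-D3(BJ)/def2-SVP in the gas phase. With the low modes treated as above, the step shows a 25.1 kcal/mol barrier above the separated molecules, in free energy (low modes after Grimme, 1 M) at ωB97M-V/def2-TZVP//B3LYP-D3(BJ)/def2-SVP in the gas phase.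

All of these count from the separated molecules. What happens when the count starts at the complex that the two partners form? The same saddle point then has a 26.8 kcal/mol barrier above the complex of the two partners, in electronic energy at ωB97M-V/def2-TZVP//B3LYP-D3(BJ)/def2-SVP in the gas phase. In enthalpy it carries a 22.5 kcal/mol barrier above the complex of the two partners, in enthalpy at ωB97M-V/def2-TZVP//B3LYP-D3(BJ)/def2-SVP in the gas phase. Free energy yields a 25.7 kcal/mol barrier above the complex of the two partners, in free energy (harmonic, 1 atm) at ωB97M-V/def2-TZVP//B3LYP-D3(BJ)/def2-SVP in the gas phase. The low-mode treatment yields a 24.8 kcal/mol barrier above the complex of the two partners, in free energy (low modes after Grimme, 1 atm) at ωB97M-V/def2-TZVP//B3LYP-D3(BJ)/def2-SVP in the gas phase.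

And how far apart do the two zeros lie? Counted from the complex of the two partners the barrier in electronic energy at B3LYP-D3(BJ)/def2-SVP in the gas phase is 14.2 kcal/mol higher than counted from the separated molecules. The depth of the complex is no sharp number here: in a double-zeta basis close partners borrow each other's basis functions, and that lowers both the complex and the transition state by a few kcal/mol against the separated molecules.

Where does the step lead? The step shows a -17.1 kcal/mol reaction energy between the minima at the two ends of the path, in electronic energy at B3LYP-D3(BJ)/def2-SVP in the gas phase. The path closes with a -20.1 kcal/mol reaction energy between the minima at the two ends of the path, in electronic energy at ωB97M-V/def2-TZVP//B3LYP-D3(BJ)/def2-SVP in the gas phase.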